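Start with the groups at the reacting atoms, as you can read them off this drawing: `C[Si](C)(C)[C:9](=[CH2:8])[CH2:2][O:6][S@@:3](C)=O>>C[Si](C)(C)[C:9]([CH2:8][S@:3](C)(=O)=[O:6])=[CH2:2]`. As drawn, from left to right, this step is a [2,3] rearrangement of an allyl sulfinate to an allyl sulfone. What do you find at C9 on the left? A trimethylsilyl group, with C9 joined by a double bond to the methylene end C8 and by a single bond to the methylene carbon C2. What is bonded to C2? The oxygen O6, and O6 is joined to the sulfur S3. S3 also carries a methyl group and a second oxygen, drawn with a double bond. And on the right? There you have the sulfone: S3 has four partners, namely its methyl group, two doubly bonded oxygens and C8. C8 is now a methylene carbon between C9 and S3, and C2 is the methylene end of the double bond at C9. Which bond is new? C8-S3 forms. Which one is gone? C2-O6 breaks. In the same step, C9-C2 rises to a double bond, C8-C9 drops to a single bond, and O6-S3 rises to a double bond. One set of geometries, optimised at B3LYP-D3(BJ)/def2-SVP, serves both levels; electronic energies in the gas phase are used throughout; reaction energies are differences between the reactant and the product, each at its lowest located minimum. At B3LYP-D3(BJ)/def2-SVP this step's reaction energy is 2.0 kcal/mol; at ωB97M-V/def2-TZVP it is -12.7 kcal/mol; the shift is -14.7 kcal/mol; the two levels give the reaction energy opposite signs. In this class, with 97 steps counted, the shift has a median of -14.6 kcal/mol, eight of ten from -15.5 kcal/mol to -13.5 kcal/mol; this step, one of those counted, lies inside that span. For a further step of this class, take 14.6 kcal/mol off the value at B3LYP-D3(BJ)/def2-SVP, and the result estimates its reaction energy at ωB97M-V/def2-TZVP, usually to within 1.1 kcal/mol, that span's farthest reach from its median; that margin is on the change of level alone. This step by the rule: 2.0 kcal/mol less 14.6 kcal/mol comes to -12.6 kcal/mol; the value computed at ωB97M-V/def2-TZVP is -12.7 kcal/mol; 0.1 kcal/mol apart, inside the margin.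

How often such an estimate holds was counted on some computed cases of the class; for further cases it may hold less often.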